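On seeing `N#C[CH2:6][C:8](O)(O)[C-:1]=[NH2+:7]` the forecaster thought of a carbene. It reasoned that C1, drawn with a negative formal charge beside the positively charged N7, could be viewed as an amino-substituted carbene carbon. A carbene carbon next to a saturated carbon would be expected to take over a group from that neighbour through a bridged arrangement of three atoms. The structures as drawn show which group that is: the cyanomethyl carbon C6 leaves C8, so that C6-C8 breaks, and it attaches to C1, so that C6-C1 forms, giving `N#C[CH2:6][C:1]([NH2:7])=[C:8](O)O`.

On the height of the barrier the forecaster argued from the substituents. It reasoned that C8 would take on cationic character as C6 departs, and that the two hydroxyl groups on C8 should stabilise this through their oxygen lone pairs. It thought that the migrating carbon would carry some negative character in the bridge, and that the cyano group next to it should accommodate that. Against these two effects the forecaster assumed that the nitrogen lone pair would quench the electrophilicity of C1. It concluded that the two stabilising effects should make the shift easier than that of a plain alkyl group.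

On the position of the saddle point the forecaster reasoned from the energies of the two ends. It judged that a charge-separated reactant should lie high and that the neutral product should lie low. The step was thus expected to release energy, and the transition state was expected to come early. The breaking bond should then be stretched only somewhat, while the forming bond should still be long.

The optimised saddle point has the three reacting atoms C6, C8 and C1 in one ring, with a single imaginary frequency of 381i cm-1. Its geometry is taken bond by bond. For the forming bond the structure shows a C6-C1 distance of 2.14 Å at the transition state, against a C6-C1 distance of 1.51 Å at the product end of the path. The blind forecast of 2.15 Å for C6-C1 at the transition state came out 0.01 Å too long, which counts as a hit. The breaking bond starts from a C6-C8 distance of 1.55 Å at the reactant end of the path and reaches a C6-C8 distance of 2.23 Å at the transition state. For this second distance, the forecast of 1.90 Å for C6-C8 came out 0.33 Å too short.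

How far the two bonds have come is a matter of bond orders; the charges are IAO charges and the bond orders are of Wiberg's kind, in the IAO basis, at B3LYP-D3(BJ)/def2-SVP. By this count C6-C1 has made 34% of its change in bond order at the transition state, and C6-C8 has made 68% of its change in bond order. In the mean, the two forming and breaking bonds have made 51% of their change in bond order on average. As to where the saddle point lies on the path, the blind forecast that the transition state would be early does not hold: the saddle point is central.

The energies come next, and a convention applies to them: barriers are counted from the minimum at the reactant end of the path; unless something else is named they are given in electronic energy, in the gas phase, at ωB97M-V/def2-TZVP//B3LYP-D3(BJ)/def2-SVP. The two ends of the path are separated by a -36.3 kcal/mol reaction energy in electronic energy between the minima at the two ends of the path at ωB97M-V/def2-TZVP//B3LYP-D3(BJ)/def2-SVP in the gas phase. The climb to the saddle point comes out as a barrier of 34.1 kcal/mol in electronic energy above the minimum at the reactant end of the path at ωB97M-V/def2-TZVP//B3LYP-D3(BJ)/def2-SVP in the gas phase. Regarding that height, the blind forecast of 23.0 kcal/mol for the barrier in electronic energy above the minimum at the reactant end of the path at ωB97M-V/def2-TZVP//B3LYP-D3(BJ)/def2-SVP in the gas phase came out 11.1 kcal/mol too low.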